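`C[C:6]#[N+:1][CH2-:5].C[C:2]#[C:9]C(F)(F)F`

In the drawing, C6 carries a methyl group and is joined to N1, and N1 is joined to the bare methylene end C5. On the other molecule, C2 carries a methyl group and C9 carries the trifluoromethyl group, with a triple bond between them. The whole step as drawn is `C[C:6]#[N+:1][CH2-:5].C[C:2]#[C:9]C(F)(F)F>>C[C:6]1=[N:1][CH2:5][C:2](C)=[C:9]1C(F)(F)F`. The step drawn here, read from left to right, is a 1,3-dipolar cycloaddition of a nitrile ylide to an alkyne. Partner A is `[CH2-:5][N+:1]#[C:6]C`, which bears N1, C5 and C6, and partner B is `C[C:2]#[C:9]C(F)(F)F`, which bears C2 and C9.

Two bonds form, C6-C9 and C5-C2, and none breaks. In the drawing, C9-C2 and N1-C6 each go from a triple to a double bond. The product is a ring of five atoms.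

The forecaster reasoned that the trifluoromethyl group would pull electron density out of the triple bond. It reasoned that the empty orbital of the ylide should be largest at C6. The forecaster concluded that C6-C9 would be the main stabilising contact. It expected C6-C9 to be shorter and further along at the transition state than C5-C2. The forecaster thought that C2, with its methyl group, would be the less electrophilic alkyne carbon, but was probably mistaken, as a trifluoromethyl group usually makes the far carbon the more electrophilic one. It also expected that C5 would have to bend out of the linear ylide before bonding well. The forecaster reasoned that the reactive ylide and this alkyne should make good partners. It also expected that both would have to distort on the way up. The forecaster guessed a length for each forming bond and a figure for the barrier.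

How long are the two new bonds at the saddle point? The optimised structure has C6-C9 at 2.43 Å and C5-C2 at 2.64 Å at the transition state. For the bond to the carbon bearing the trifluoromethyl group, the forecast of 2.20 Å for C6-C9 was 0.23 Å too short. The forecast of 2.55 Å for C5-C2 was 0.09 Å too short, which counts as a hit.

How far has each bond come by then? By bond order is meant the Wiberg bond order in the IAO basis, by charge the IAO charge, at B3LYP-D3(BJ)/def2-SVP. Read this way, the saddle point has C6-C9 with a bond order of 0.17 at the transition state and C5-C2 with a bond order of 0.17. The old triple bond is still plain to see, with C9-C2 with a bond order of 2.57. The two forming bonds have made 16% of their change in bond order on average. The blind forecast that C6-C9 would be further along than C5-C2 at the transition state does not hold: at the transition state, C5-C2 and C6-C9 are about equally far along. Along the path C5-C2 and C6-C9 change together. The saddle point is early.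

Which partner gives electrons on the way there? In the calculation, partner A has given up 0.16 e of charge at the transition state, and partner B has taken up 0.16 e of charge at the transition state. The orbitals of the separate molecules point the same way: the gap from the HOMO of partner A to the LUMO of partner B at B3LYP-D3(BJ)/def2-SVP, 5.4 eV, is smaller than the gap from the HOMO of partner B to the LUMO of partner A at B3LYP-D3(BJ)/def2-SVP, 8.1 eV.

How high is the climb to that point? The level is ωB97M-V/def2-TZVP//B3LYP-D3(BJ)/def2-SVP in the gas phase, the energies are given in electronic energy and a barrier is counted from the separated molecules, unless something else is named. Level after level on the same structures (the saddle point and the minima on both sides, from B3LYP-D3(BJ)/def2-SVP), the barrier in electronic energy above the separated molecules in the gas phase reads 5.4 kcal/mol at B3LYP/6-31G(d), 2.8 kcal/mol at B3LYP-D3(BJ)/def2-TZVP and 3.3 kcal/mol at ωB97M-V/def2-TZVP. The blind forecast of 10.0 kcal/mol for the barrier in electronic energy above the separated molecules at ωB97M-V/def2-TZVP//B3LYP-D3(BJ)/def2-SVP in the gas phase was 6.7 kcal/mol too high.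

Where does the step end? The calculation closes it with a reaction energy of -100.6 kcal/mol at ωB97M-V/def2-TZVP//B3LYP-D3(BJ)/def2-SVP in the gas phase, in electronic energy, between the separate, relaxed molecules of the two sides.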